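Let us begin with what the forecaster could see: the structures, the bonds that change, the level and the medium. It could see no number of the calculation, whether a length, an energy or an orbital. We put on the board what it had: `CCOc1ccc[n:1]c1.C[CH:4](C)[Br:9]>>CCOc1ccc[n+:1]([CH:4](C)C)c1.[Br-:9]`.

The step drawn here, read from left to right, is a Menshutkin-type alkylation of an azine at nitrogen by an alkyl halide. Partner A is `CCOc1ccc[n:1]c1`, which bears N1, and partner B is `C[CH:4](C)[Br:9]`, which bears C4 and Br9.

We read the drawing together. N1 is the ring nitrogen, and the ring also carries an ethoxy group on the carbon next but one to N1. C4 holds two methyl groups, one hydrogen and Br9. On the right N1 carries a positive formal charge, and Br9 stands alone as bromide. N1-C4 forms and C4-Br9 breaks in the same step.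

Now we follow the forecaster's reasoning. The forecaster pictured N1 attacking C4 from the back. It reasoned that the ethoxy group would change the pull of N1 only modestly. The forecaster judged N1 a moderately good nucleophile. The forecaster expected the extra methyl group on C4 to push the barrier up. It thought bromide a good leaving group. It reasoned that charge would grow from neutral partners along the path. The forecaster expected C4-Br9 to be stretched well past its normal length at the transition state. It expected N1-C4 to be still long there. It guessed one value for each of these two lengths, and it guessed one value for the barrier. The forecaster concluded that the transition state would be central because both bonds should have come equally far.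

Now we open the calculation. The level is B3LYP-D3(BJ)/def2-TZVP//B3LYP-D3(BJ)/ma-def2-SVP (with p functions on hydrogen) in a conductor-like polarizable continuum model of acetonitrile and the energies are given in electronic energy, unless something else is named; a barrier is counted from the separated molecules; the geometries were optimised in that medium too.

The optimised structure of the saddle point carries a single imaginary frequency of 306i cm-1, and of the stretching of the two forming and breaking bonds in the imaginary mode, N1-C4 makes up 52%. The three reacting atoms make an angle N1-C4-Br9 of 152° at the transition state.

We take the new bond next. Its reference is N1-C4 at 1.51 Å at the product end of the path. The optimised structure has N1-C4 at 2.38 Å at the transition state. The forecast of 2.15 Å for N1-C4 came out 0.23 Å too short.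

Then comes the bond that breaks, with its reference of C4-Br9 at 2.03 Å at the reactant end of the path. Here the structure has C4-Br9 at 2.63 Å at the transition state. The forecast of 2.45 Å for C4-Br9 came out 0.18 Å too short.

Lengths are one measure, and we want a second one. By bond order is meant the Wiberg bond order in the IAO basis, by charge the IAO charge, at B3LYP-D3(BJ)/ma-def2-SVP (with p functions on hydrogen). The computed structure has an N1-C4 bond order of 0.21 at the transition state and a C4-Br9 bond order of 0.40. How far have the two bonds come? N1-C4 stands at 23% of its change in bond order, and C4-Br9 stands at 57% of its change in bond order. The two forming and breaking bonds have made 40% of their change in bond order on average. The blind forecast that the transition state would be central does not hold: the transition state is early. At the transition state, C4-Br9 is further along than N1-C4. So the guess that both bonds would have come equally far does not hold either. Along the path the bonds change in one stage.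

Which orbital pair stands closer across the two partners? The gap from the HOMO of partner A to the LUMO of partner B at B3LYP-D3(BJ)/ma-def2-SVP (with p functions on hydrogen), 6.0 eV, is smaller than the gap from the HOMO of partner B to the LUMO of partner A at B3LYP-D3(BJ)/ma-def2-SVP (with p functions on hydrogen), 6.6 eV. And which way does the charge go? Partner A has given up 0.17 e of charge at the transition state, and partner B has taken up 0.17 e of charge at the transition state.

What does reaching this geometry cost each partner? The electronic distortion energy of partner B at B3LYP-D3(BJ)/ma-def2-SVP (with p functions on hydrogen) in a conductor-like polarizable continuum model of acetonitrile, 18.5 kcal/mol, is larger than that of partner A, 1.4 kcal/mol. Against that stands an electronic interaction energy of -7.5 kcal/mol between the two distorted partners at the transition state at B3LYP-D3(BJ)/ma-def2-SVP (with p functions on hydrogen) in a conductor-like polarizable continuum model of acetonitrile.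

Across the whole step we find a reaction energy in electronic energy between the separate, relaxed molecules of the two sides at B3LYP-D3(BJ)/def2-TZVP//B3LYP-D3(BJ)/ma-def2-SVP (with p functions on hydrogen) in a conductor-like polarizable continuum model of acetonitrile that comes to -18.1 kcal/mol.

That leaves the climb itself. With the basis of the geometry the calculation has a barrier in electronic energy above the separated molecules at B3LYP-D3(BJ)/ma-def2-SVP (with p functions on hydrogen) in a conductor-like polarizable continuum model of acetonitrile that comes to 12.3 kcal/mol. The energy on the board for this step is a barrier in electronic energy above the separated molecules at B3LYP-D3(BJ)/def2-TZVP//B3LYP-D3(BJ)/ma-def2-SVP (with p functions on hydrogen) in a conductor-like polarizable continuum model of acetonitrile that comes to 13.6 kcal/mol. The blind forecast of 25.0 kcal/mol for the barrier in electronic energy above the separated molecules at B3LYP-D3(BJ)/def2-TZVP//B3LYP-D3(BJ)/ma-def2-SVP (with p functions on hydrogen) in a conductor-like polarizable continuum model of acetonitrile came out 11.4 kcal/mol too high.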